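`O=C1CC[N+:8](=[CH2:9])[N-:5]1.COC(=O)[CH:3]=[CH2:2]>>COC(=O)[C@@H:3]1[N:5]2C(=O)CC[N:8]2[CH2:9][CH2:2]1`

`O=C1CC[N+:8](=[CH2:9])[N-:5]1.O=C(C(F)(F)F)[CH:3]=[CH2:2]>>O=C1CC[N:8]2[CH2:9][CH2:2][C@H:3](C(=O)C(F)(F)F)[N:5]12`

As drawn, from left to right, either reaction is a 1,3-dipolar cycloaddition of an azomethine imine to an alkene.

The same azomethine imine enters both the methoxycarbonyl member and the trifluoroacetyl member. It is a five-membered ring of N5, N8, two methylene carbons and a carbonyl carbon. N5 bears the formal negative charge and is bonded to the carbonyl carbon; N8 bears the formal positive charge and holds the exocyclic methylene carbon C9 by a double bond. The three-atom unit C9, N8, N5 meets the alkene C2-C3, whose end C2 is a methylene carbon in both members. Two bonds form, C9-C2 and N5-C3, and none breaks outright. C9-N8 drops to a single bond, and C2-C3 drops to a single bond.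

The one group that is changed sits directly on C3, an atom that receives a new bond. In the methoxycarbonyl member the alkene is the methyl ester of acrylic acid; in the trifluoroacetyl member it is a vinyl ketone. The atom attached to C3 is a carbonyl carbon in both, and the change lies one atom beyond it: a methoxy group in the one, a trifluoromethyl group in the other. Each product is a neutral bicycle, in which a new five-membered ring of N5, C3, C2, C9 and N8 shares both nitrogen atoms with the original ring. C3, bearing the changed group, is a stereocentre as drawn.

One set of geometries, from B3LYP-D3(BJ)/def2-SVP, serves both levels; a barrier means, for both members, the height above the separated molecules; gaps of 1.0 kcal/mol or less are left uncalled; electronic energy and the gas phase apply to every barrier here. Each member's transition state is the exo one; the endo paths are not compared here.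

For the methoxycarbonyl member the barrier at M06-2X/def2-TZVP is 6.0 kcal/mol, for the trifluoroacetyl member it is 4.0 kcal/mol; between the two lies a gap of 2.0 kcal/mol, the trifluoroacetyl member being the lower.

At ωB97M-V/def2-TZVP, the methoxycarbonyl member has a barrier of 5.2 kcal/mol and the trifluoroacetyl member one of 3.5 kcal/mol; the gap is 1.7 kcal/mol, and the lower barrier is the trifluoroacetyl member's.

The methoxycarbonyl member's barrier moves by -0.8 kcal/mol from M06-2X/def2-TZVP to ωB97M-V/def2-TZVP, the trifluoroacetyl member's by -0.5 kcal/mol; the gap, the trifluoroacetyl member's barrier less the methoxycarbonyl member's, goes from -2.0 kcal/mol to -1.7 kcal/mol: a move of 0.3 kcal/mol.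

For the 242 pairs counted in this class, which 267 reactions make up, a single barrier moves by a median of 0.7 kcal/mol, the gap of a pair by a median of 0.2 kcal/mol, signs left aside; eight of ten gaps stay within 0.4 kcal/mol; 189 of the pairs have a gap that is called at M06-2X/def2-TZVP: at ωB97M-V/def2-TZVP the order is kept in 182 of these, turned round in none and too close to call in 7; the class's count takes in this pair too.

If a further pair of this class is in question, carry the gap over from M06-2X/def2-TZVP to ωB97M-V/def2-TZVP unchanged and allow 0.4 kcal/mol, which covers eight cases of ten; a barrier by itself moves by 0.7 kcal/mol in the median, at least twice as far as a gap (0.2 kcal/mol); how true either level is lies outside these numbers.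

With 0.3 kcal/mol, the move of this pair's gap lies within the allowance of 0.4 kcal/mol; the trifluoroacetyl member has the lower barrier at M06-2X/def2-TZVP and at ωB97M-V/def2-TZVP alike: the order holds.

How often such an estimate holds was counted on some computed cases of the class; for further cases it may hold less often.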